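Let us put the step on the board: `CC(C)[S@:9](=[O:7])[S:2][CH2:6]c1cccc(C#N)c1>>CC(C)[S:9][OH:7].N#Cc1cccc([CH:6]=[S:2])c1`. On S9 we find an isopropyl group and the oxygen O7, and S9 is bonded to S2. S2 is bonded to C6, and C6 carries H6 and a benzene ring. That ring has a cyano group meta to C6. Reading across the arrow, the H6-O7 bond forms, H6-C6 breaks, S2-S9 breaks, S9-O7 drops to a single bond, and C6-S2 rises to a double bond. The two products on the right are the sulfenic acid `CC(C)SO` and the thiocarbonyl compound `N#Cc1cccc(C=S)c1`.

As drawn, from left to right, this step is a syn elimination of a thiosulfinate over five centres, giving a thiocarbonyl compound and a sulfenic acid.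

We have the saddle point and the minima on both sides optimised at B3LYP-D3(BJ)/def2-SVP in the gas phase, and every other level we write up is a single point on those structures. Two questions stand on the board. How high is the barrier at the geometry's own level? And how far does that number differ from level to level on these same structures?

What follows is electronic energy at B3LYP-D3(BJ)/def2-SVP in the gas phase, with each barrier counted from the reactant at its lowest located minimum, wherever nothing else is named. The geometry's own level has a barrier that comes to 16.0 kcal/mol in electronic energy above the reactant at its lowest located minimum at B3LYP-D3(BJ)/def2-SVP in the gas phase.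

Now the single points, one level at a time. The first of them returns a barrier that comes to 20.6 kcal/mol in electronic energy above the reactant at its lowest located minimum at B3LYP-D3(BJ)/6-31G(d)//B3LYP-D3(BJ)/def2-SVP in the gas phase. Changing only the basis set, we have a barrier that comes to 22.4 kcal/mol in electronic energy above the reactant at its lowest located minimum at B3LYP-D3(BJ)/def2-TZVP//B3LYP-D3(BJ)/def2-SVP in the gas phase. A second functional enters with a barrier that comes to 20.6 kcal/mol in electronic energy above the reactant at its lowest located minimum at M06-2X/6-31G(d)//B3LYP-D3(BJ)/def2-SVP in the gas phase. On its other basis set we write down a barrier that comes to 23.1 kcal/mol in electronic energy above the reactant at its lowest located minimum at M06-2X/def2-TZVP//B3LYP-D3(BJ)/def2-SVP in the gas phase. The last single point uses the basis set of the geometry with a third functional, and there the calculation finds a barrier that comes to 19.2 kcal/mol in electronic energy above the reactant at its lowest located minimum at ωB97X-D/def2-SVP//B3LYP-D3(BJ)/def2-SVP in the gas phase.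

Now the two ends of the arrow, taken in the same order of levels. The geometry's own level has a 16.1 kcal/mol reaction energy in electronic energy between the separate, relaxed molecules of the two sides at B3LYP-D3(BJ)/def2-SVP in the gas phase. Next on the board stand an 18.6 kcal/mol reaction energy in electronic energy between the separate, relaxed molecules of the two sides at B3LYP-D3(BJ)/6-31G(d)//B3LYP-D3(BJ)/def2-SVP in the gas phase and a 22.8 kcal/mol reaction energy in electronic energy between the separate, relaxed molecules of the two sides at B3LYP-D3(BJ)/def2-TZVP//B3LYP-D3(BJ)/def2-SVP in the gas phase. Beneath them we write a 13.8 kcal/mol reaction energy in electronic energy between the separate, relaxed molecules of the two sides at M06-2X/6-31G(d)//B3LYP-D3(BJ)/def2-SVP in the gas phase and an 18.9 kcal/mol reaction energy in electronic energy between the separate, relaxed molecules of the two sides at M06-2X/def2-TZVP//B3LYP-D3(BJ)/def2-SVP in the gas phase. The last line holds a 13.8 kcal/mol reaction energy in electronic energy between the separate, relaxed molecules of the two sides at ωB97X-D/def2-SVP//B3LYP-D3(BJ)/def2-SVP in the gas phase.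

We return to the barrier and ask how far each level stands from the geometry's own. For the first single point, from B3LYP-D3(BJ)/def2-SVP to B3LYP-D3(BJ)/6-31G(d)//B3LYP-D3(BJ)/def2-SVP the barrier, counted from the reactant at its lowest located minimum, rises by 4.6 kcal/mol; both barriers are in electronic energy in the gas phase. For the next one, from B3LYP-D3(BJ)/def2-SVP to B3LYP-D3(BJ)/def2-TZVP//B3LYP-D3(BJ)/def2-SVP the barrier, counted from the reactant at its lowest located minimum, rises by 6.4 kcal/mol; both barriers are in electronic energy in the gas phase. With the second functional, from B3LYP-D3(BJ)/def2-SVP to M06-2X/6-31G(d)//B3LYP-D3(BJ)/def2-SVP the barrier, counted from the reactant at its lowest located minimum, rises by 4.6 kcal/mol; both barriers are in electronic energy in the gas phase. On its other basis set, from B3LYP-D3(BJ)/def2-SVP to M06-2X/def2-TZVP//B3LYP-D3(BJ)/def2-SVP the barrier, counted from the reactant at its lowest located minimum, rises by 7.1 kcal/mol; both barriers are in electronic energy in the gas phase. For the third functional, from B3LYP-D3(BJ)/def2-SVP to ωB97X-D/def2-SVP//B3LYP-D3(BJ)/def2-SVP the barrier, counted from the reactant at its lowest located minimum, rises by 3.2 kcal/mol; both barriers are in electronic energy in the gas phase.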